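`C/[N+:9]([O-:4])=[CH:5]/c1ccc(Cl)cc1.C[C:6]#[CH:7]`

Question: what does the exchange of the para chlorine for a para fluorine on the aryl group at C5 do to the barrier and to the transition state of the ring closure between the nitrone and propyne?

Start from the structures as drawn. In the 4-chlorophenyl member the reaction is `C/[N+:9]([O-:4])=[CH:5]/c1ccc(Cl)cc1.C[C:6]#[CH:7]>>C[N:9]1[O:4][CH:7]=[C:6](C)[C@H:5]1c1ccc(Cl)cc1`, and in the 4-fluorophenyl member it is `C/[N+:9]([O-:4])=[CH:5]/c1ccc(F)cc1.C[C:6]#[CH:7]>>C[N:9]1[O:4][CH:7]=[C:6](C)[C@H:5]1c1ccc(F)cc1`. C5 carries a hydrogen and the aryl ring, N9 carries a methyl group and the formally negative O4, C6 carries a methyl group, and C7 carries a hydrogen. Two new bonds are needed: C5-C6 forms and O4-C7 forms, and the reacting atoms close a ring of five atoms. The halogen stands on the aryl carbon opposite to the one joined to C5. It is therefore neither on a reacting atom nor next to one, and the whole benzene ring lies between.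

From the structures one would expect the halogen to reach C5 only through the electrons of the benzene ring. The forecaster reasoned that pulling density out of the nitrone would hinder one of the two frontier orbital pairings and help the other, so that the effects should largely cancel. The forecaster judged that the two halogens should have very similar net effects on the ring, with chlorine expected to pull slightly harder. It reasoned that the developing partial charge at C5 would be stabilised slightly better by the chlorophenyl group, and it expected a correspondingly tiny gap.

Now the energies, with the convention stated once: unless something else is named, an energy here is an electronic energy at M06-2X/def2-TZVP on geometries from B3LYP-D3(BJ)/def2-SVP in the gas phase, and a barrier is counted from the separated molecules. At this level of theory, the barrier of the 4-chlorophenyl member and that of the 4-fluorophenyl member lie 0.2 kcal/mol apart, which counts as about the same. On the two barriers set against each other: the forecast that the two barriers would come out about the same holds: the barrier for the 4-fluorophenyl member, 19.7 kcal/mol, and that for the 4-chlorophenyl member, 19.5 kcal/mol, are about the same. On the size of the difference: the forecast of 0.3 kcal/mol for the gap between the two barriers came out 0.1 kcal/mol too large, which counts as a hit.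

Next come the two transition states, and for these the bond orders are of Wiberg's kind, in the IAO basis and the charges are IAO charges, at B3LYP-D3(BJ)/def2-SVP. The varied group hangs on C5. C5-C6 is the bond to ask about at the start. The calculation gives that C5-C6 has covered 33% of the way to its product bond order at the transition state of the 4-chlorophenyl member, and O4-C7 has covered 34% of the way to its product bond order. For the pair of new bonds, at the transition state of the 4-chlorophenyl member, O4-C7 and C5-C6 are about equally far along. Turning to the other halogen, O4-C7 and C5-C6 are about equally far along at the transition state of the 4-fluorophenyl member. Side by side, at this level the two members are about the same in the share of its change in bond order that C5-C6 has made, the share of its change in bond order that O4-C7 has made, the charge on C5, the charge on O4, the charge on C6 and the charge on C7, all at the transition state. As for the place on the path, the transition state is early in both members. Where the step ends is the remaining point, and the calculation gives that the reaction energy in electronic energy between the separate, relaxed molecules of the two sides at M06-2X/def2-TZVP//B3LYP-D3(BJ)/def2-SVP in the gas phase for the 4-fluorophenyl member, -41.2 kcal/mol, and that for the 4-chlorophenyl member, -41.3 kcal/mol, are about the same. At the level of the geometries themselves, the calculation gives that the barrier at B3LYP-D3(BJ)/def2-SVP for the 4-fluorophenyl member, 13.5 kcal/mol, and that for the 4-chlorophenyl member, 13.4 kcal/mol, are about the same.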